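Begin at the reactant end of the path, before any bond has started to change. What do you have in front of you? Here is the whole reaction, with labels on the reacting atoms: `Cl[C:2]#[N+:6][N-:7]c1ccccc1.C[C:8]#[C:3]C(F)(F)F>>C[c:8]1[n:7](-c2ccccc2)[n:6][c:2](Cl)[c:3]1C(F)(F)F`. The step drawn here, read from left to right, is a 1,3-dipolar cycloaddition of a nitrile imine to an alkyne.

Take the nitrile imine. How is it built? Its reacting part is a chain of three atoms, C2, N6 and N7. A chlorine atom sits on C2, and a phenyl group sits on N7. C2 and N6 are joined by a triple bond as drawn, N6 carries the formal positive charge, and N7 carries the formal negative charge.

Now turn to the alkyne. Its triple bond runs between C8 and C3. A methyl group sits on C8, and a trifluoromethyl group sits on C3. You therefore have two different ends on each molecule, and you must ask which end meets which.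

The labels answer that. What forms? C2-C3 forms, joining the carbon that bears chlorine to the carbon that bears the trifluoromethyl group. N7-C8 forms as well, joining the nitrogen that bears the phenyl group to the carbon that bears the methyl group. Those are the two new bonds, and every atom of both reactants stays in the one product.

Now walk around the product. It holds a five-membered ring with two nitrogen atoms side by side. Start at N7, which keeps its phenyl group. Go on to C8 with its methyl group, then C3 with its trifluoromethyl group, then C2 with its chlorine atom. N6, which carries no group at all, closes the circuit back to N7. C2-N6 and C3-C8, both triple as drawn in the reactants, are ring bonds in the product.

What lies between the two ends of the path? At the saddle point, the reacting atoms C2, N6, N7, C8 and C3 form a ring of five atoms, and C2-C3 and N7-C8 are the two bonds still forming in it.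

How far a bond has come means the share that it has made of its change in Wiberg bond order between the path's two ends; energies are electronic, at B3LYP-D3(BJ)/def2-SVP, in the gas phase, counted from the complex of the two partners. The step has a barrier of 7.1 kcal/mol and a reaction energy of -105.9 kcal/mol. The saddle point has C2-C3 at 2.37 Å (bond order 0.18) and N7-C8 at 2.59 Å (bond order 0.13). On the mean the two forming bonds have come 12% of their way at the saddle point; the 149 steps of its class computed alike show a median of 15%, eight of ten between 13% and 17%: this step lies at the lower edge of that span, within a point of its end. Cut in two at their median reaction energy, -107.9 kcal/mol, these steps part so: the more downhill half has its saddle points at a median of 14%, the other half at 16%: 2 points apart, the more downhill half the less far along, but step by step the tie is weak (a correlation of +0.44 between reaction energy and progress; under +0.50): in this class the two halves do not part clearly; this step is of the less downhill half. Three classes, computed alike and ordered by their median reaction energies, each with that median and, behind it, the median of how far the bonds have come at its saddle points: this step's own class, 149 steps: -107.9 kcal/mol, 15%; 37 steps of the kind a transfer of two hydrogens from formic acid to an imine, drawn as one step: -17.3 kcal/mol, 50%; 74 steps of the kind a loss of dinitrogen from a 2,5-disubstituted tetrazole to a nitrile imine: +20.4 kcal/mol, 68%. A next step of this step's class has 2 points to allow for around the class's median: eight of ten or more of its steps keep within that.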